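`CC(C)(C)[C:5]1=[C:7](Cl)[C:6](=O)[C:1](=[O:8])[N:3]1C`

N3 carries a methyl group, its neighbour C5 a tert-butyl group, and C7 a chlorine atom: `CC(C)(C)[C:5]1=[C:7](Cl)[C:6](=O)[C:1](=[O:8])[N:3]1C>>CC(C)(C)/[C:5](=[N:3]\C)[C:7](Cl)=[C:6]=O.[C-:1]#[O+:8]`. As drawn, from left to right, this step is a loss of carbon monoxide from a pyrrole-2,3-dione to an imidoylketene. The reactant is a five-membered ring of N3, C1, C6, C7 and C5, with carbonyl groups on the adjacent carbons C1 and C6 and the ring double bond between C5 and C7. Note that C1 is bonded to N3, C6 and O8 and to nothing else. Two bonds break, N3-C1 and C1-C6, both of them ring bonds at C1, and the ring opens. In the reactant C1-O8 is a carbonyl double bond; in the carbon monoxide product it is drawn as a triple bond, with a formal negative charge on C1 and a formal positive charge on O8. In the open-chain product N3-C5 rises to a double bond, the imine unit. C7-C5 drops to a single bond. C6-C7 rises to a double bond, and C6 ends up with a double bond on each side, to C7 and to its oxygen: that is the ketene unit. Each barrier stands above the reactant at its lowest located minimum; every structure stays as optimised in the gas phase; a solvent model changes the energy alone; all barriers rest on electronic energies from B3LYP-D3(BJ)/def2-SVP. In a conductor-like polarizable continuum model of acetonitrile this step's barrier is 60.7 kcal/mol; in the SMD (solvation model based on density) continuum model of acetonitrile it is 62.4 kcal/mol: the change of model shifts the barrier by +1.7 kcal/mol. In the class as counted, 245 steps, eight of ten shifts lie from +1.3 kcal/mol to +1.9 kcal/mol, around a median of +1.6 kcal/mol; this step is one of the counted; it lies within that span. As for a further step of this class, the barrier in the conductor-like model of acetonitrile plus 1.6 kcal/mol serves as the estimate of the one in the SMD model of acetonitrile, in most cases within 0.3 kcal/mol, the span's greatest distance from the median; no error of a continuum model is in that margin, only the spread of the shift. This step's barrier by the rule is 60.7 kcal/mol plus 1.6 kcal/mol, which is 62.3 kcal/mol, beside 62.4 kcal/mol computed in the SMD model of acetonitrile, and that leaves 0.1 kcal/mol, inside the margin; with nothing added the gap would be 1.7 kcal/mol.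

How often such an estimate holds was counted on some computed cases of the class; for further cases it may hold less often.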